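On seeing the structures, the forecaster thought of a dipole inserting itself into a carbon-hydrogen bond of a methyl group. The drawn reaction is `C/[C:5](N)=[NH+:4]\[C-:3](C)C.O[CH3:6]>>C[CH:5](N)[NH:4][C:3](C)(C)[CH2:6]O`, and partner A is `C/[C:5](N)=[NH+:4]\[C-:3](C)C`, which bears C3, N4 and C5, and partner B is `[CH3:6]O`, which bears C6 and H6. As drawn, C3 carries a formal negative charge and two methyl groups, N4 carries the formal positive charge, and C5 carries an amino group and a methyl group. C3-C6 forms, C5-H6 forms and C6-H6 breaks, and the reacting atoms form a ring of five atoms at the transition state.

The forecaster reasoned that H6 would move to C5 with the character of a hydride, and that C6 would then be captured by C3. It reasoned that the bond to be broken is strong and that the dipole is stabilised by its substituents, so the barrier was expected to be high. The forecaster judged that the hydroxyl group on C6 would give some help, and that the methyl groups on C3 would add cost to the approach. The hydrogen transfer was expected to start the event, so the forecaster pictured C5-H6 as moderately stretched and C3-C6 as still long at the saddle point. The forecaster thought that the release of energy should be great, but that the high intrinsic barrier would keep the transition state midway in character.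

What has to be known before anything else? The geometry of the saddle point, bond by bond. For the carbon-carbon contact, the optimised structure has C3-C6 at 2.53 Å at the transition state, against C3-C6 at 1.55 Å at the product end of the path. The blind forecast of 2.30 Å for C3-C6 at the transition state came out 0.23 Å too short. Where does the hydrogen stand? Toward its new carbon the calculation finds C5-H6 at 1.41 Å. On that distance, the forecast of 1.45 Å for C5-H6 came out 0.04 Å too long, which counts as a hit. On the side that H6 leaves, C6-H6 at the transition state, 1.46 Å, is longer than C5-H6, 1.41 Å, and along the path C5-H6 and C6-H6 change together.

How high is the climb? An energy needs its convention: barriers are counted from the complex of the two partners; unless something else is named they are given in electronic energy, in the gas phase, at ωB97M-V/def2-TZVP//B3LYP-D3(BJ)/def2-SVP. Split into parts, the 24.5 kcal/mol of electronic energy to distort partner A, the 34.9 kcal/mol of electronic energy to distort partner B and the electronic interaction energy of -35.8 kcal/mol between them add up to the barrier of 23.6 kcal/mol in electronic energy above the separated molecules at B3LYP-D3(BJ)/def2-SVP in the gas phase. What does the step give back? Computed for the whole step is a reaction energy of -53.3 kcal/mol in electronic energy between the minima at the two ends of the path at ωB97M-V/def2-TZVP//B3LYP-D3(BJ)/def2-SVP in the gas phase. The saddle point itself stands at a barrier in electronic energy above the complex of the two partners at ωB97M-V/def2-TZVP//B3LYP-D3(BJ)/def2-SVP in the gas phase that comes to 36.1 kcal/mol. As to this height, the blind forecast of 40.0 kcal/mol for the barrier in electronic energy above the complex of the two partners at ωB97M-V/def2-TZVP//B3LYP-D3(BJ)/def2-SVP in the gas phase came out 3.9 kcal/mol too high.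

How far have the bonds come at that point? A length alone does not say, and a definition is needed: by bond order is meant the Wiberg bond order in the IAO basis, by charge the IAO charge, at B3LYP-D3(BJ)/def2-SVP. In these terms C3-C6 has covered 29% of the way to its product bond order at the transition state, while C5-H6 has covered 52% of the way to its product bond order. For the breaking bond, C6-H6 has covered 52% of the way to its product bond order. Over all of them, on average the three forming and breaking bonds stand at 44% of their change in bond order. Regarding the place of the saddle point on the path, the blind forecast that the transition state would be central holds: the transition state is central.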